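The bonds to be made in `Br/[CH:2]=[CH:3]/[CH:5]=[CH2:7].O=C/[CH:8]=[CH:6]/Cl>>O=C[C@@H:8]1[C@H:2](Br)[CH:3]=[CH:5][CH2:7][C@H:6]1Cl` are C7-C6 and C2-C8, and no bond has to be broken outright. The step drawn here, read from left to right, is a Diels-Alder reaction. The diene is `[CH2:7]=[CH:5]/[CH:3]=[CH:2]/Br`, an open chain of four carbons in which the double bonds C3-C2 and C7-C5 are joined through the single bond C5-C3. Bromine stands on C2, trans to C5 across C3-C2, while the other chain end, C7, is a methylene end with two hydrogens. The dienophile is `O=C/[CH:8]=[CH:6]/Cl`, whose double bond C6-C8 carries chlorine on C6 and a formyl group on C8, with these two groups trans to each other. Across the step, C3-C2 and C7-C5 each drop to a single bond, C5-C3 rises to a double bond, and C6-C8 drops to a single bond. The transition state is endo, with the formyl group as the reference group, and s-cis; its reacting atoms form a ring of six atoms. The product `O=C[C@@H:8]1[C@H:2](Br)[CH:3]=[CH:5][CH2:7][C@H:6]1Cl` is a six-membered carbon ring in which C2, C6 and C8 are now stereocentres, bearing bromine, chlorine and the formyl group respectively. One level throughout, B3LYP-D3(BJ)/def2-SVP, geometries and harmonic frequencies included; 298.15 K, ideal gases at 1 atm each; in this class two molecules meet at the saddle point; each barrier is taken from the separated molecules. From electronic to Gibbs free energy a barrier adds three changes: zero-point energy, thermal enthalpy, and entropy times minus the temperature. This step's barrier is 10.0 kcal/mol in electronic energy and 25.4 kcal/mol in free energy: a correction of +15.4 kcal/mol. Taken alone the entropy term amounts to +14.4 kcal/mol; joining two freely moving molecules into one unit at the saddle point trades translation and rotation for vibration. Counted over 3,917 of the class's steps, the correction has a median of +15.0 kcal/mol; the middle four fifths reach from +14.2 kcal/mol to +15.8 kcal/mol; the step told here lies inside that range. To estimate a further step of this class, add 15.0 kcal/mol to its electronic barrier and expect to be within 0.8 kcal/mol, as for at least four in five counted steps. 10.0 kcal/mol plus 15.0 kcal/mol makes 25.0 kcal/mol; computed: 25.4 kcal/mol; the gap, 0.4 kcal/mol, lies inside the margin. This step's electronic barrier is better taken from ωB97M-V/def2-TZVP, which on the same geometries gives 17.2 kcal/mol.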